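`CO[C:7]([CH:2]=[CH2:9])=[CH2:6].C/[N:1]=[CH:4]/C1CC1`

The ring in which the bonds change holds six atoms: N1, C4, C9, C2, C7 and C6. For the methoxy member the reaction is drawn as `CO[C:7]([CH:2]=[CH2:9])=[CH2:6].C/[N:1]=[CH:4]/C1CC1>>CO[C:7]1=[CH:2][CH2:9][C@@H:4](C2CC2)[N:1](C)[CH2:6]1`. The diene contributes C9, C2, C7 and C6, and the carbon-nitrogen double bond contributes C4 and N1. C9-C4 forms and C6-N1 forms in the same step, and the ring closes. In that step C2-C7 rises to a double bond, while C9-C2, C7-C6 and C4-N1 each drop to a single bond.

The partner of the diene is the same in both members, `C/N=C/C1CC1`. The one change sits on C7: the methoxy group of `[CH2:9]=[CH:2][C:7](=[CH2:6])OC` gives way to the fluoro group of `[CH2:9]=[CH:2][C:7](=[CH2:6])F`. C7 itself gains no new bond. It stands next to C6, an atom that gains one, and C2 separates it from C9, the other diene end that gains a bond. What does this change do to the barrier? What happens to each of the two new bonds, and how evenly do they form?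

Here the level is ωB97M-V/def2-TZVP//B3LYP-D3(BJ)/def2-SVP in the gas phase, energies are told in electronic energy and a barrier is measured from the separated molecules, save where something else is named. In the calculation, from the methoxy member to the fluoro member the barrier in electronic energy above the separated molecules at ωB97M-V/def2-TZVP//B3LYP-D3(BJ)/def2-SVP in the gas phase goes down by 2.7 kcal/mol, from 30.6 kcal/mol to 27.9 kcal/mol.

The new bond at C6, next to C7, is the place to start. At the transition state, C6-N1 at the transition state of the methoxy member, 1.97 Å, is longer than that bond at the transition state of the fluoro member, 1.83 Å. Then comes the bond at the other diene end: C9-C4 at the transition state of the methoxy member, 2.27 Å, is shorter than that bond at the transition state of the fluoro member, 2.59 Å. C6-N1 is further along than C9-C4 at the transition state of the fluoro member.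

How far have the bonds come, and how evenly? Bond orders are Wiberg bond orders in the IAO basis, at B3LYP-D3(BJ)/def2-SVP. As for progress, the mean share of their change in bond order that the two forming bonds have made at the transition state of the methoxy member, 42%, and that at the transition state of the fluoro member, 39%, are about the same. For the evenness of the two bonds, the synchronicity at the transition state of the fluoro member, 0.60, is smaller than that at the transition state of the methoxy member, 0.86. Where does each transition state stand on the path? In the calculation, the transition state of the methoxy member is central, and the transition state of the fluoro member is early.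

The step ends in the ring products `COC1=CC[C@@H](C2CC2)N(C)C1` and `CN1CC(F)=CC[C@H]1C1CC1`. For these two products, the reaction energy in electronic energy between the separate, relaxed molecules of the two sides at ωB97M-V/def2-TZVP//B3LYP-D3(BJ)/def2-SVP in the gas phase for the methoxy member, -31.7 kcal/mol, and that for the fluoro member, -32.1 kcal/mol, are about the same.

Which distance at the transition state goes with the barrier in this pair?

In this pair the lower barrier in electronic energy above the separated molecules at ωB97M-V/def2-TZVP//B3LYP-D3(BJ)/def2-SVP in the gas phase goes with the longer C9-C4 distance at the transition state.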